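What can be read off `COC[C:4]([CH2:5][O:6][CH:3]=[CH2:7])=[CH2:9]` before any energy is asked for? O6 links the vinyl carbon C3 to the methylene carbon C5. C4 bears a methoxymethyl group and a double bond to C9. C3 and C7 carry only hydrogens. On the way to `COC[C:4](=[CH2:5])[CH2:9][CH2:7][CH:3]=[O:6]`, C7-C9 forms and O6-C5 breaks. C3-O6 rises to a double bond and C5-C4 rises to a double bond. C7-C3 drops to a single bond and C4-C9 drops to a single bond. The reacting atoms form a ring of six atoms at the transition state, a chair.

What would one expect from that alone? The forecaster reasoned that the methoxymethyl group on C4 is not conjugated with the bonds that change, so the barrier should stay close to that of the unsubstituted parent ether. It thought that the bare vinyl end would bring no extra stabilisation at the transition state. For the reaction energy, the forecaster argued that turning an enol ether into an aldehyde should release energy by the margin common to simple cases of this shift. It expected a small further stabilisation from the substitution of the product alkene, a mistaken premise, since that alkene is no more substituted than the reactant's C4-C9 alkene.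

A barrier means nothing until its convention is fixed: unless something else is named, an energy here is an electronic energy at ωB97M-V/def2-TZVP on geometries from B3LYP-D3(BJ)/def2-SVP in the gas phase, and a barrier is counted from the reactant at its lowest located minimum. The calculation then finds a barrier in electronic energy above the reactant at its lowest located minimum at ωB97M-V/def2-TZVP//B3LYP-D3(BJ)/def2-SVP in the gas phase that comes to 33.2 kcal/mol. On the height of the climb, the blind forecast of 29.0 kcal/mol for the barrier in electronic energy above the reactant at its lowest located minimum at ωB97M-V/def2-TZVP//B3LYP-D3(BJ)/def2-SVP in the gas phase came out 4.2 kcal/mol too low. The blind forecast of -19.0 kcal/mol for the reaction energy in electronic energy between the separate, relaxed molecules of the two sides at ωB97M-V/def2-TZVP//B3LYP-D3(BJ)/def2-SVP in the gas phase came out exactly right, which counts as a hit.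

What do other levels say of the same geometries? With the saddle point and the minima on both sides kept as optimised at B3LYP-D3(BJ)/def2-SVP, the barrier in electronic energy above the reactant at its lowest located minimum in the gas phase comes to 28.0 kcal/mol at B3LYP-D3(BJ)/def2-SVP, 32.5 kcal/mol at M06-2X/6-31G(d), 30.4 kcal/mol at PBE0-D3(BJ)/def2-SVP, 34.2 kcal/mol at ωB97X-D/def2-SVP and 33.2 kcal/mol at ωB97M-V/def2-TZVP. Against the geometry's own level, in electronic energy in the gas phase, the change from B3LYP-D3(BJ)/def2-SVP to PBE0-D3(BJ)/def2-SVP//B3LYP-D3(BJ)/def2-SVP raises the barrier, counted from the reactant at its lowest located minimum, by 2.4 kcal/mol. Next, in electronic energy in the gas phase, the change from B3LYP-D3(BJ)/def2-SVP to M06-2X/6-31G(d)//B3LYP-D3(BJ)/def2-SVP raises the barrier, counted from the reactant at its lowest located minimum, by 4.5 kcal/mol. Then, in electronic energy in the gas phase, the change from B3LYP-D3(BJ)/def2-SVP to ωB97X-D/def2-SVP//B3LYP-D3(BJ)/def2-SVP raises the barrier, counted from the reactant at its lowest located minimum, by 6.2 kcal/mol.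

What does a medium do to this saddle point? For toluene, going from the gas phase to a conductor-like polarizable continuum model of toluene at B3LYP-D3(BJ)/def2-SVP, in electronic energy, moves the barrier, counted from the reactant at its lowest located minimum, by 0.6 kcal/mol, which counts as about the same, and going from the gas phase to the SMD (solvation model based on density) continuum model of toluene at B3LYP-D3(BJ)/def2-SVP, in electronic energy, moves the barrier, counted from the reactant at its lowest located minimum, by 1.0 kcal/mol, which counts as about the same. For acetonitrile, going from the gas phase to a conductor-like polarizable continuum model of acetonitrile at B3LYP-D3(BJ)/def2-SVP, in electronic energy, lowers the barrier, counted from the reactant at its lowest located minimum, by 1.1 kcal/mol, and going from the gas phase to the SMD (solvation model based on density) continuum model of acetonitrile at B3LYP-D3(BJ)/def2-SVP, in electronic energy, lowers the barrier, counted from the reactant at its lowest located minimum, by 1.3 kcal/mol.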